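Question: how high is the barrier, and what does the transition state look like, when `C[C-:6]=[N+:3]=[O:8]` adds to `[CH2:4]=[CH2:5]` to give `CC1=NOCC1`?

The forecaster could see the drawn structures, the list of bonds that change, the level of theory and the medium. It could see no energy, no length and no bond order from the calculation. What anyone can read off the drawing is this. In the three-atom unit C6, N3 and O8, carbon carries a formal negative charge and a methyl group, nitrogen carries a formal positive charge, and oxygen is the terminal atom. The other molecule is a plain alkene with two methylene ends, C4 and C5. C4-C6 forms and C5-O8 forms, so a ring closes, and the product as drawn is a five-membered ring with carbon, nitrogen and oxygen in a row. C5-C4 drops to a single bond, and so does O8-N3. To fix the names: partner A is `C[C-:6]=[N+:3]=[O:8]`, which bears N3, C6 and O8, and partner B is `[CH2:4]=[CH2:5]`, which bears C4 and C5.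

From these structures the forecaster reasoned toward four quantities. It reasoned that an unsubstituted alkene would bring no electronic bias of its own. The methyl group on the dipole carbon was thought to be a weak donor, and its effect was expected to count for little. The forecaster concluded that the barrier should be the one intrinsic to this kind of addition. It expected that barrier to be easy to reach, because the two ends of the three-atom unit should reach the alkene with small geometric distortion. The forecaster also reasoned that two sigma bonds would replace weaker pi bonding, so that a great deal of energy should be released. Because of that release, it expected the saddle point to lie early on the path, with both new bonds still long and the reactants only slightly bent. For the two lengths, the forecaster argued that the carbon end of the three-atom unit would be the more polarizable end, and mistook it for the more nucleophilic end, which in a nitrile oxide like this one is the oxygen. On the forecaster's premise, the carbon-carbon contact should be the closer one, and the carbon-oxygen contact was expected to be somewhat longer.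

Now the calculation, beginning with geometry. At the saddle point the reacting atoms form a ring of five atoms, and along the path the bonds change in one stage. The optimised structure has C4-C6 measuring 2.20 Å at the transition state, against C4-C6 measuring 1.51 Å at the product end of the path. The blind forecast of 2.20 Å for C4-C6 at the transition state was exactly right, which counts as a hit. The other new contact is the one to oxygen, with C5-O8 measuring 2.35 Å and C5-O8 measuring 1.44 Å at the product end of the path. On that second distance, the blind forecast of 2.38 Å for C5-O8 at the transition state was 0.03 Å too long, which counts as a hit.

The next question is how far the bonding has changed at this point. A word on definitions is needed here: the bond orders are of Wiberg's kind, in the IAO basis and the charges are IAO charges, at B3LYP-D3(BJ)/def2-SVP. By that count C4-C6 has covered 30% of the way to its product bond order at the transition state, and C5-O8 has covered 24% of the way to its product bond order. The bonds inside the two molecules show a bond order of 1.70 for C5-C4, a bond order of 2.12 for C6-N3 and a bond order of 1.40 for O8-N3. For the pair of new bonds, on average the two forming bonds stand at 27% of their change in bond order, and the computed structure has a synchronicity of 0.89 at the transition state. As to where the saddle point lies on the path, the blind forecast that the transition state would be early holds: this is an early transition state.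

Last comes the energy, and its convention is stated once: what follows is electronic energy at ωB97M-V/def2-TZVP on geometries from B3LYP-D3(BJ)/def2-SVP in the gas phase wherever nothing else is named, with each barrier counted from the separated molecules. The climb can be split into what it costs to bend each molecule and what the bent molecules win from each other. Bending the three-atom unit takes 17.9 kcal/mol of electronic energy to distort partner A into its transition-state shape at B3LYP-D3(BJ)/def2-SVP in the gas phase. The alkene needs 3.3 kcal/mol of electronic energy to distort partner B into its transition-state shape at B3LYP-D3(BJ)/def2-SVP in the gas phase. Against these costs stands an electronic interaction energy of -11.5 kcal/mol between the two distorted partners at the transition state at B3LYP-D3(BJ)/def2-SVP in the gas phase. On the geometry's own level the climb comes out as a barrier of 9.6 kcal/mol in electronic energy above the separated molecules at B3LYP-D3(BJ)/def2-SVP in the gas phase. The single-point energy on the same geometry yields a barrier of 13.7 kcal/mol in electronic energy above the separated molecules at ωB97M-V/def2-TZVP//B3LYP-D3(BJ)/def2-SVP in the gas phase. Concerning this height, the blind forecast of 12.0 kcal/mol for the barrier in electronic energy above the separated molecules at ωB97M-V/def2-TZVP//B3LYP-D3(BJ)/def2-SVP in the gas phase was 1.7 kcal/mol too low, which counts as a hit.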